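`C[CH2:3][C@H:5](C#N)[O:4][C:8](C)=[O:6]`

What happens to this elimination when the methyl group on C3 is replaced by a methoxycarbonyl group?

Start with what is drawn. The first reactant is `C[CH2:3][C@H:5](C#N)[O:4][C:8](C)=[O:6]`. Its C5 carries a cyano group and the acetate oxygen O4, while the neighbouring C3 carries a methyl group and the hydrogen H3. The whole step reads `C[CH2:3][C@H:5](C#N)[O:4][C:8](C)=[O:6]>>C/[CH:3]=[CH:5]/C#N.C[C:8](=[O:4])[OH:6]`. Here H3-O6 forms while H3-C3 and C5-O4 break, C3-C5 rises to a double bond, O4-C8 rises to a double bond, and C8-O6 drops to a single bond. At the transition state, H3, C3, C5, O4, C8 and O6 make up a ring of six atoms. The second reactant is `COC(=O)[CH2:3][C@@H:5](C#N)[O:4][C:8](C)=[O:6]`, with a methoxycarbonyl group on C3 in place of the methyl group. The change therefore sits directly on an atom that loses a bond.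

The forecaster reasoned that the cyano group on C5 would resist positive charge there. It reasoned that the proton transfer from C3 to O6 would then run ahead of the cleavage of C5-O4, with negative charge gathering on C3. The ester group should take up that charge through induction and delocalisation into its carbonyl, while the methyl group should offer neither. The forecaster also expected conjugation of the forming double bond with both the ester and the cyano group to help at the transition state. The forecaster concluded that the methoxycarbonyl member would have the lower barrier and put a figure on the gap.

What follows is electronic energy at ωB97M-V/def2-TZVP on geometries from B3LYP-D3(BJ)/def2-SVP in the gas phase, with each barrier counted from the reactant at its lowest located minimum, wherever nothing else is named. The blind forecast that the methoxycarbonyl member would have the lower barrier holds: the barrier in electronic energy above the reactant at its lowest located minimum at ωB97M-V/def2-TZVP//B3LYP-D3(BJ)/def2-SVP in the gas phase for the methyl member, 54.1 kcal/mol, is higher than that for the methoxycarbonyl member, 42.3 kcal/mol. On the size of the gap, the blind forecast of 3.0 kcal/mol for the gap by which the methoxycarbonyl member would lie below the other, both barriers taken in electronic energy above the reactant at its lowest located minimum at ωB97M-V/def2-TZVP//B3LYP-D3(BJ)/def2-SVP in the gas phase, came out 8.8 kcal/mol too small. Going from one member to the other, the barrier in electronic energy above the reactant at its lowest located minimum at ωB97M-V/def2-TZVP//B3LYP-D3(BJ)/def2-SVP in the gas phase of the methoxycarbonyl member lies 11.8 kcal/mol below that of the methyl member.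

Now look inside each transition state, where the bond orders are of Wiberg's kind, in the IAO basis, at B3LYP-D3(BJ)/def2-SVP. Start with H3-C3, the bond at the carbon that carries the group. H3-C3 at the transition state of the methoxycarbonyl member, 1.47 Å, is longer than that bond at the transition state of the methyl member, 1.30 Å, and the share of its change in bond order that H3-C3 has made at the transition state of the methoxycarbonyl member, 64%, is larger than that at the transition state of the methyl member, 51%.

Then take the receiving end of the hydrogen's journey. H3-O6 at the transition state of the methyl member, 1.32 Å, is longer than that bond at the transition state of the methoxycarbonyl member, 1.16 Å, and the share of its change in bond order that H3-O6 has made at the transition state of the methoxycarbonyl member, 59%, is larger than that at the transition state of the methyl member, 43%.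

The carbon-oxygen bond on the other side of the ring comes next. C5-O4 at the transition state of the methyl member, 1.99 Å, is longer than that bond at the transition state of the methoxycarbonyl member, 1.75 Å, and the share of its change in bond order that C5-O4 has made at the transition state of the methyl member, 60%, is larger than that at the transition state of the methoxycarbonyl member, 41%. By these shares, the forecast that the proton transfer would run ahead of the cleavage of C5-O4 does not hold for the methyl member. At the transition state of the methoxycarbonyl member, H3-O6 is further along than C5-O4, and at the transition state of the methoxycarbonyl member, C5-O4 is less advanced than H3-C3. As for the place on the path, the transition state is central in both members. Where the step ends, the reaction energy in electronic energy between the separate, relaxed molecules of the two sides at ωB97M-V/def2-TZVP//B3LYP-D3(BJ)/def2-SVP in the gas phase for the methyl member, 11.5 kcal/mol, and that for the methoxycarbonyl member, 12.2 kcal/mol, are about the same.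

Does the H3-O6 distance at the transition state go along with the barrier?

In this pair the lower barrier in electronic energy above the reactant at its lowest located minimum at ωB97M-V/def2-TZVP//B3LYP-D3(BJ)/def2-SVP in the gas phase goes with the shorter H3-O6 distance at the transition state.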